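`N#C[C:6]1=[C:9](c2ccccc2Cl)[O:7][C:1](=[O:2])[C:4]1=[O:8]`

Note to self, start with what hangs on the reacting atoms: a cyano group on C6, an ortho-chlorophenyl group on C9, a carbonyl oxygen O2 on C1 and a carbonyl oxygen O8 on C4, all in `N#C[C:6]1=[C:9](c2ccccc2Cl)[O:7][C:1](=[O:2])[C:4]1=[O:8]>>N#C[C:6]([C:9](c1ccccc1Cl)=[O:7])=[C:4]=[O:8].[C-:1]#[O+:2]`. The step drawn here, read from left to right, is a loss of carbon monoxide from a furan-2,3-dione to an alpha-oxoketene. The reactant is a five-membered ring of C1, C4, C6, C9 and O7. C1 stands between O7 and C4, and C4 between C1 and C6, which puts two adjacent carbonyl carbons in the ring. C6 and C9 are joined by the ring's one carbon-carbon double bond, and O7 closes the ring at C9. Two bonds break: O7-C1 and C1-C4. Both are bonds to C1, and that carbon leaves with O2 as the diatomic product, drawn with a formal minus charge on C1, a formal plus charge on O2 and a triple bond between them, where the reactant has a double bond. The ring opens into a chain in the other product. On one side, O7-C9 rises to a double bond and C6-C9 drops to a single bond, making C9 a ketone carbon. On the other side, C4-C6 rises to a double bond, and C6, C4 and O8 make up the ketene unit, with C4 bonded to two atoms only. Every structure stays as optimised in the gas phase; a solvent model changes the energy alone; the barriers told here are electronic energies, all at B3LYP-D3(BJ)/def2-SVP; each barrier stands above the reactant at its lowest located minimum. For this step the calculation gives a barrier of 31.6 kcal/mol in a conductor-like polarizable continuum model of acetonitrile and of 33.1 kcal/mol in the SMD (solvation model based on density) continuum model of acetonitrile: a change of +1.5 kcal/mol. Looking at all 368 counted steps of this class, the shift of the barrier has +1.2 kcal/mol as its median and +0.9 kcal/mol to +1.5 kcal/mol as the span of eight in ten; this step is one of the counted; it lies at the upper edge of that span. Should a further step of the class come up, the class's rule gives that step's barrier in the SMD model of acetonitrile as the one in the conductor-like model of acetonitrile plus 1.2 kcal/mol, plus or minus 0.3 kcal/mol (so far does the span reach from its median); no error of a continuum model is in that margin, only the spread of the shift. With this step's own numbers the rule reads 31.6 kcal/mol plus 1.2 kcal/mol, or 32.8 kcal/mol, beside 33.1 kcal/mol computed in the SMD model of acetonitrile, so that 0.3 kcal/mol lies between the two, inside the margin; had nothing been added, 1.5 kcal/mol would lie between the two.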